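The forecaster saw the drawn reaction, `c1(cc(cc(c1)C(F)(F)F)S(=O)(N[c:4]1[cH:8][cH:2]nc(c1)Nc1ccc(cc1)C#N)=O)C(F)(F)F.[CH3:1]>>FC(F)(F)c1cc(cc(S(=O)(N[C:4]2[C@@H:8]([CH3:1])[CH:2]=NC(Nc3ccc(C#N)cc3)=C2)=O)c1)C(F)(F)F`, together with the bonds that change, and it saw no computed number. The reacting ring has six members, one of them nitrogen. C4 bears the sulfonamide nitrogen, whose sulfonyl group carries a phenyl ring with two trifluoromethyl groups. C8 carries a hydrogen and stands between C4 and C2, and C2 is bonded to the ring nitrogen. The other carbon next to that nitrogen bears an amino group, which links the ring to a phenyl ring with a cyano group. In the product C8 carries the methyl carbon C1 as well as its hydrogen. C8-C1 forms, while C4-C8 and C8-C2 each drop to a single bond as drawn.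

In kind, the step is an attack of a small carbon radical at a carbon of a six-membered aromatic ring.

The forecaster reasoned that the ring would lose aromatic stabilisation, and it expected a real barrier despite an exothermic step. It judged the methyl radical to be small, reactive and nearly neutral in polarity, and it expected an early transition state. The forecaster assumed that substituent effects would be small. It reasoned that the sulfonamide nitrogen on C4 should stabilise the developing radical through its lone pair, and that the sulfonyl group should reduce this donation. The arylamino group was thought to add some stabilisation. The ring nitrogen should have little effect on a nearly neutral radical. The forecaster concluded that these groups should lower the barrier slightly. It inferred that the forming C8-C1 bond should be clearly longer than the final single bond.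

Barriers count from the separate molecules, in gas-phase electronic energy. OrbMol v2 (a neural network potential) produced both energies and geometries.

Addition of C1 to C8 faces a 7.3 kcal/mol barrier, and the blind forecast of 8.5 kcal/mol for the barrier lay 1.2 kcal/mol too high. The step as a whole comes with a reaction energy of -18.5 kcal/mol between the separate, relaxed molecules of the two sides. Among the ring bonds at C8, the computation gives C4-C8 measuring 1.40 Å at the path's reactant end, beside C8-C2 measuring 1.38 Å in the path's first minimum. The saddle-point structure shows C4-C8 at 1.42 Å at the transition state, beside C8-C2 measuring 1.40 Å in the transition structure. Then come C4-C8 measuring 1.50 Å at the end of the path and C8-C2 measuring 1.50 Å at the path's product end. The methyl carbon is bonded in the optimised structure with C8-C1 at 1.54 Å at the end of the path. The other value for this bond is C8-C1 measuring 2.21 Å in the transition structure, and the forecast of 2.27 Å for C8-C1 ended up 0.06 Å too long. The barrier belongs to one starting conformer. The potential mimics ωB97M-V with def2-TZVPD. To agree with DFT on like steps, the energy of the separated reactants was raised by four tenths of a kcal/mol.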